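A: Here are the structures: `CC1(C)CCC[C@@]2(C)[C@H]1CC[C@]([C@@H]2Cc1c([cH:1][cH:8][cH:4][c:3]1[O:5][C:10](C)([CH:2]=[CH2:11])C)O)(O)C>>O[C@]1([C@@H]([C@]2(CCCC([C@@H]2CC1)(C)C)C)CC1=C(O)[CH:1]=[CH:8][C@@H:4]([C:3]1=[O:5])[CH2:11][CH:2]=[C:10](C)C)C`. The forecaster thought the benzene ring would lose its aromatic character at the saddle point. It reasoned that the barrier would have to pay for much of that loss.

B: What exactly is drawn?

A: The step is a Claisen shift of an allyl aryl ether.

B: Which atoms are involved?

A: C11-C4 forms and C10-O5 breaks. C11 is the methylene end of the alkene and is joined to C2. C4 is a ring carbon bearing one hydrogen, and it sits next to C3, which carries O5. In the product, O5-C3 becomes double, C2-C10 becomes double and C11-C2 falls to a single bond.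

B: And C10 itself?

A: C10 carries two methyl groups and is bonded to O5. The forecaster reasoned that these methyl groups would weaken the bond to oxygen. The forecaster argued that they would also stabilise a partial positive charge on the allyl fragment. It concluded that they should bring the barrier down.

B: What shape of transition state came from that?

A: The forecaster pictured a dissociative transition state with both partial bonds long. It expected C10-O5 to be strongly stretched. It reasoned that C11-C4 would be longer still, because bond breaking would outpace bond formation.

B: Now the calculation. How large is the barrier?

A: Energies and geometries rest on OrbMol v2, a neural network potential. Counting starts at the starting minimum, in gas-phase electronic energy. This step has a barrier of 32.9 kcal/mol. The blind guess of 30.0 kcal/mol for the barrier was 2.9 kcal/mol too low. The barrier belongs to a single starting conformer.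

B: And the two minima, one against the other?

A: Next comes a reaction energy of 5.3 kcal/mol from start to end of the path.

B: How far have the bonds changed at the saddle point?

A: GFN2-xTB yielded the bond orders, of Wiberg's kind. The two bonds that form and break show a C11-C4 bond order of 0.33 in the transition structure and a C10-O5 bond order of 0.28. Around the ring come a C3-C4 bond order of 1.19, a C4-C8 bond order of 1.28 and a C8-C1 bond order of 1.57. The oxygen has an O5-C3 bond order of 1.42. The allyl fragment shows a C2-C10 bond order of 1.39 and a C11-C2 bond order of 1.50.

B: What about the distances, taking the new bond first?

A: The finished bond has a C11-C4 length of 1.57 Å in the path's last minimum, against C11-C4 measuring 2.19 Å at the transition state. The guess of 2.50 Å for C11-C4 lay 0.31 Å too long.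

B: And the bond to oxygen?

A: The intact bond has a C10-O5 separation of 1.45 Å at the reactant end, against C10-O5 measuring 2.11 Å at the saddle. The forecast of 2.40 Å for C10-O5 ended up 0.29 Å too long. The potential approximates ωB97M-V with def2-TZVPD. One shift fitted to DFT on steps of this kind lowered the energy of the saddle point by three tenths of a kcal/mol.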